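`N[NH:8][CH:6]=O.N/[CH:4]=[CH:5]\O`

I start with the ring. At the saddle point the reacting atoms C4, C5, N8 and C6 form a ring of four atoms. I go round it bond by bond.

The two molecules are `N[NH:8][CH:6]=O` and `N/[CH:4]=[CH:5]\O`. In the hydrazide, N8 is bonded to the formyl carbon C6. In the other molecule, C4 bears the amino group and C5 bears the hydroxyl group, and a double bond is drawn between them.

Now the product, `N[CH:4]([CH:6]=O)[CH:5](O)[NH:8]N`. C6 sits on C4. N8 sits on C5. I commit to the list. C6-C4 forms. N8-C5 forms. N8-C6 breaks. C5-C4 drops to a single bond. Two bonds form and one breaks, all in the same step. The formyl group and the hydrazine nitrogen have been added across the two carbons.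

The structures tell me what changes. They give me no height. How high is the saddle point above the two free molecules? And how much does the answer depend on the level named with it?

I need a convention for this: energies are given in electronic energy at B3LYP-D3(BJ)/def2-SVP in the gas phase, unless something else is named, and a barrier is counted from the separated molecules. The geometries come from that level. At the geometry's own level, the calculation finds a 30.4 kcal/mol barrier in electronic energy above the separated molecules at B3LYP-D3(BJ)/def2-SVP in the gas phase.

Next I take the other two levels by name, as single points. One of them puts the step at a 37.8 kcal/mol barrier in electronic energy above the separated molecules at M06-2X/def2-TZVP//B3LYP-D3(BJ)/def2-SVP in the gas phase. What is the shift? In electronic energy in the gas phase, the change from B3LYP-D3(BJ)/def2-SVP to M06-2X/def2-TZVP//B3LYP-D3(BJ)/def2-SVP raises the barrier, counted from the separated molecules, by 7.4 kcal/mol.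

Then the remaining level, where the step has a 36.0 kcal/mol barrier in electronic energy above the separated molecules at ωB97M-V/def2-TZVP//B3LYP-D3(BJ)/def2-SVP in the gas phase. Against the geometry's own level, in electronic energy in the gas phase, the change from B3LYP-D3(BJ)/def2-SVP to ωB97M-V/def2-TZVP//B3LYP-D3(BJ)/def2-SVP raises the barrier, counted from the separated molecules, by 5.6 kcal/mol.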